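`CC(=O)O/[CH:9]=[CH:1]/[C:4](C)=[CH2:6].N#C[C:3]#[CH:7]>>CC(=O)O[C@H:9]1[CH:1]=[C:4](C)[CH2:6][C:3](C#N)=[CH:7]1`

`CC/[CH:9]=[CH:1]/[C:4](C)=[CH2:6].N#C[C:3]#[CH:7]>>CC[C@@H:9]1[CH:1]=[C:4](C)[CH2:6][C:3](C#N)=[CH:7]1`

The two reactions shown share their class: either one, taken from left to right as drawn, is a Diels-Alder reaction with an alkyne as the dienophile.

Both the acetoxy member and the ethyl member use the same alkyne, with its cyano group on C3 and a hydrogen on C7, and in both the diene carries a methyl group on C4. On the left-hand side of each reaction stand two separate molecules: that alkyne and a diene with double bonds between C9 and C1 and between C4 and C6. On the right-hand side stands one molecule, with a six-membered ring of C9, C1, C4, C6, C3 and C7. This ring comes from two new bonds that the left-hand side lacks: C6-C3 forms and C9-C7 forms. In the chain of the diene, C4-C1 rises to a double bond, while C1-C9 drops to a single bond and C6-C4 drops to a single bond. C3-C7 is a triple bond on the left-hand side and a double bond in the ring. The one group that changes is the one on C9: the acetoxy member has an acetoxy group there, bound through oxygen, and the ethyl member has an ethyl group. On both sides that group sits directly on C9, an atom whose bonds change: on the left-hand side at the end of the diene, on the right-hand side on the ring carbon between C1 and C7.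

Both reaction energies are defined alike: the difference between the separate, relaxed molecules of the two sides, with the left-hand side subtracted; which member has the lower, that is the more negative, reaction energy is said only for differences above 1.0 kcal/mol; the four reaction energies are electronic energies, computed for the gas phase; the four numbers rest on the structures optimised at B3LYP-D3(BJ)/def2-SVP.

The acetoxy member's reaction energy at B3LYP-D3(BJ)/def2-SVP amounts to -66.0 kcal/mol, the ethyl member's to -67.7 kcal/mol: a difference of 1.7 kcal/mol, and the ethyl member lies lower.

At ωB97M-V/def2-TZVP the acetoxy member shows a reaction energy of -67.6 kcal/mol, the ethyl member one of -68.1 kcal/mol, 0.5 kcal/mol from each other: no lower member is named.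

On paper, the ethyl member's reaction forwards and the acetoxy member's backwards add up to an exchange, whose energy is the ethyl member's reaction energy less the acetoxy member's.

The step from B3LYP-D3(BJ)/def2-SVP to ωB97M-V/def2-TZVP changes the reaction energy of the acetoxy member by -1.6 kcal/mol and that of the ethyl member by -0.4 kcal/mol: the difference goes from -1.7 kcal/mol to -0.5 kcal/mol, a change of 1.2 kcal/mol.

Within the class (67 counted pairs from 89 reactions), the median shift of a reaction energy is 3.2 kcal/mol in size, the median change of a difference 0.4 kcal/mol; eight in ten differences change by 1.5 kcal/mol or less; ranking is possible at B3LYP-D3(BJ)/def2-SVP for 53 pairs: at ωB97M-V/def2-TZVP the ranking comes out the same in 45, opposite in none, too close to call in 8; this pair is part of that count.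

Given a further pair from this class, take the difference as it stands at B3LYP-D3(BJ)/def2-SVP and use that value at ωB97M-V/def2-TZVP: eight pairs out of ten stay within 1.5 kcal/mol; in 45 of the 53 ranked pairs the lower member stays the same; the 0.4 kcal/mol of a difference compares with 3.2 kcal/mol for a reaction energy on its own: at least double; whether either level is right in itself, these counts do not say.

For this pair the rule is off by 1.2 kcal/mol, a miss within the 1.5 kcal/mol that covers eight pairs in ten; the ethyl member lies lower at B3LYP-D3(BJ)/def2-SVP, while at ωB97M-V/def2-TZVP no lower member can be named.

How often such an estimate holds was counted on some computed cases of the class; for further cases it may hold less often.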